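What becomes of the bonds in `[H]/N=[CH:1]/[O:8][C:2](N)=[C:4](C)C>>[H]/N=[CH:1]/[C:4](C)(C)[C:2](N)=[O:8]`, and how far is the barrier of this step corrected?

Start with what the drawing puts on the reacting atoms. C1 carries one hydrogen and an imine nitrogen, and it is tied to O8. C2 bears an amino group, is tied to O8 as well, and is doubly bonded to C4. C4 bears two methyl groups. Sorted by what happens to the bonds, this step stands with steps that start from one molecule, from a public data set, recomputed at one level, in which likewise a carbon-carbon bond forms, a carbon-oxygen bond breaks, a carbon-oxygen single bond becomes a double bond and a carbon-carbon double bond becomes a single bond. In the steps of one class the same bonds change and the same ones share an atom; the members have at most 10 non-hydrogen atoms.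

The reactant `[H]/N=[CH:1]/[O:8][C:2](N)=[C:4](C)C` is one open-chain molecule, and the four reacting atoms lie in a row along it: C1, O8, C2, C4. C1 and C4 are unbonded here, joined only through O8 and C2. Oxygen therefore links the imine carbon to one end of a carbon-carbon double bond. In this step, C4-C1 forms and C1-O8 breaks. C2-O8 rises to a double bond, and C2-C4 drops to a single bond. At the saddle point, C1, O8, C2 and C4 form a ring of four atoms. The product `[H]/N=[CH:1]/[C:4](C)(C)[C:2](N)=[O:8]` is a primary amide. Its new carbon-carbon bond joins C1 to C4, which now bears C1, C2 and two methyl groups. O8 is now a carbonyl oxygen, bonded to C2 alone.

The two barriers told here count from the minimum at the reactant end of the path; in this class one molecule passes through the saddle point; all at B3LYP-D3(BJ)/def2-SVP in the gas phase, the geometries and harmonic frequencies too. The zero-point energy is the vibrational energy left at absolute zero; the saddle point's share less the starting point's is added to the electronic barrier. With zero-point energy the barrier of this step reads 39.8 kcal/mol, in electronic energy 41.4 kcal/mol: they differ by the correction, -1.6 kcal/mol. 79 of this class's steps give a median correction of -2.3 kcal/mol; their middle four fifths span -3.1 kcal/mol to -1.4 kcal/mol; the step told here lies inside that range. With only the electronic barrier of a further step in hand: take off 2.3 kcal/mol, keep 0.9 kcal/mol as margin; at least four of five counted steps lay inside. Tried on this step: 41.4 kcal/mol with 2.3 kcal/mol taken off comes to 39.1 kcal/mol; the calculation gives 39.8 kcal/mol: 0.7 kcal/mol off, inside the margin.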